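`c1cc(Oc2cccc(c2)OC)c[cH:2][c:6]1[NH:7][C:5]([CH:3]1CC1)=[O:1]`

A benzene ring bearing a methoxy group is joined at its meta position, through an ether oxygen, to a second benzene ring, and that second ring carries, para to the oxygen, the nitrogen N7 of a secondary amide whose carbonyl carbon C5 holds a cyclopropyl ring: `c1cc(Oc2cccc(c2)OC)c[cH:2][c:6]1[NH:7][C:5]([CH:3]1CC1)=[O:1]`. The moving part is C5-N7. What happens here is a turn around the carbon-nitrogen bond in an N-aryl amide. C5 also carries O1 and C3, while N7 also carries H7 and the ring carbon C6. Behind both geometries and energies stands OrbMol v2, a neural network potential.

The forecaster worked blind, with the structures, the kind of step and a remark on the starting form, and with no number. It took the form before the turn for the usual, favoured form of a secondary anilide, with the aryl ring beside O1, where an ortho hydrogen on the C2 side could touch the oxygen weakly while C3 stayed clear of the ring. It reasoned that turning about C5-N7 would break the overlap of the nitrogen lone pair with the carbonyl, but that this lone pair was already shared with the aryl ring, leaving less amide resonance to lose than in a simple secondary amide, and that the nitrogen could still donate into the ring at the transition state. It counted the para aryloxy group as a mild donor of little effect, and it thought the slight donation from the cyclopropyl group into the carbonyl would weaken the amide resonance a little further. After the turn it pictured the aryl group facing the cyclopropyl group, with the ring twisting out of plane to avoid C3 and giving up some conjugation and the favourable dipole arrangement, though the small cyclopropyl group would limit the clash. For the axis it supposed that C5-N7 would stretch at the saddle point, as the bond lost its partial double bond and the nitrogen pyramidalised.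

The calculation takes the energies first. The scale is gas-phase electronic energy, from the starting form. It finds a 16.0 kcal/mol barrier. One initial conformer lies behind the barrier. The guess of 16.5 kcal/mol for the barrier was 0.5 kcal/mol too high. The step ends 2.0 kcal/mol above its start. The same saddle point leaves a barrier of 14.0 kcal/mol for the way back. The guess for the end minus the start, 3.0 kcal/mol, proved 1.0 kcal/mol too high.

The geometry follows, with the bonds of the drawing intact throughout. Before the turn C6 stands on the side of O1, and after the turn H7 does. The torsion O1-C5-N7-H7 runs from about 180° before the turn to 68° in the transition structure and to about 5° after the turn. The dihedral angle O1-C5-N7-C6 moves from about 0° through -60° at the saddle to about -175°. At the transition state both groups on N7 lean toward O1, one on each face of the carbonyl plane. Just one of the two ways over the top was calculated. C5-N7 passes from 1.37 Å through 1.45 Å in the transition state to 1.37 Å. The guess for the axis at the transition state, 1.44 Å, lay 0.01 Å too short. The angle sum at N7 goes from 360° before the turn to about 340° at the transition state and to 360° after the turn. C5-O1 goes from 1.22 Å through 1.20 Å at the saddle point to 1.22 Å. C5-C3 is 1.49 Å before the turn, 1.48 Å at the saddle and 1.49 Å after the turn. OrbMol v2 approximates ωB97M-V/def2-TZVPD. The group joined through C6-N7 turns as well. The tilt about C6-N7, counted from flat, is about 5° before the turn, about 35° in the transition structure and about 50° after the turn.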